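The bonds to be made and broken are those between the labelled atoms of `CO[C:1]1=[C:11](C)[C@@:8]2(C)[CH:2]=[CH:6][C@@H:7]1[O:3][C:9]2=O>>CO[c:1]1[cH:7][cH:6][cH:2][c:8](C)[c:11]1C.O=[C:9]=[O:3]`. As drawn, from left to right, this step is a retro-Diels-Alder loss of carbon dioxide from the bicyclic adduct of a 2-pyrone and an alkyne.

Two bonds break, C8-C9 and C7-O3, and no bond forms between atoms that stand unconnected on the reactant side. The reactant is one molecule with C7 and C8 as its bridgeheads, joined by three bridges of two atoms each: C1 and C11, C2 and C6, and the lactone bridge of O3 and C9. C7 carries a hydrogen and C8 a methyl group, while C9 carries the carbonyl oxygen. Of the alkene carbons in the first bridge, C1 bears a methoxy group and C11 a methyl group. The product side holds two molecules. One is carbon dioxide, built from C9, O3 and the carbonyl oxygen, and in it O3-C9 rises to a double bond. The other is a benzene ring of C1, C7, C6, C2, C8 and C11, with its three substituents on adjacent ring atoms. In this ring, C8-C2, C8-C11, C6-C7 and C7-C1 gain double-bond character, and C2-C6 and C11-C1, each drawn double in the reactant, become ring bonds of the benzene.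

A single level serves throughout, B3LYP-D3(BJ)/def2-SVP in the gas phase, for geometries and harmonic frequencies too; the class is one in which one molecule becomes two; for both reaction energies the reactant side's energy is taken off the product side's: a difference between the separate, relaxed molecules of the two sides; free energies are for ideal gases at 298.15 K, each species at 1 atm. A correction of -13.3 kcal/mol leads from this step's reaction energy of -48.9 kcal/mol in electronic energy to -62.2 kcal/mol in free energy. The entropy term alone comes to -12.3 kcal/mol: two molecules move and turn freely where one did, and what was vibration is now free motion; beside the entropy term stands -1.0 kcal/mol of zero-point energy and thermal enthalpy. Over all 8,144 computed steps in which one molecule becomes two, whatever their class, none larger than 24 non-hydrogen atoms, around a median of -15.1 kcal/mol, four in five of the corrections lie from -17.1 kcal/mol to -13.3 kcal/mol; so a step of no known class is estimated by its electronic reaction energy less 15.1 kcal/mol, with 2.0 kcal/mol as the margin. That margin comes from the steps counted, most of which lose a small molecule, and does not hold for every class: many steps that split a molecule take off about 18 kcal/mol. -13.5 kcal/mol is the median correction of 367 counted steps of this one class; four in five of them lie from -14.4 kcal/mol to -12.9 kcal/mol; this step's own correction lies inside that range. Knowing the class sharpens the estimate: take 13.5 kcal/mol off the electronic reaction energy of a further step to reach the one in free energy, margin 0.9 kcal/mol (how far that range reaches from its median); a margin here is on the correction alone, not on the reaction energy's own accuracy. Here the rule by the count of molecules yields -64.0 kcal/mol and the calculation -62.2 kcal/mol: a gap of 1.8 kcal/mol, inside that rule's margin of 2.0 kcal/mol. Worked with the class's median, -48.9 kcal/mol less 13.5 kcal/mol comes to -62.4 kcal/mol, 0.2 kcal/mol from the computed -62.2 kcal/mol, inside the class's margin of 0.9 kcal/mol; of the two the class's rule lands nearer.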